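Take the step as drawn: `[Ru:3]<-1(<-[CH2:4]=[CH:2]1CN(C(=O)C(C)C)c1occ(n1)C)([Cl])([Cl])(<-[C]1N(C(C)=C(C)N1C)C)=[CH:1]c1ccc(cc1)F>>[Ru:3]1([Cl])(<-[C]2N(C(C)=C(C)N2C)C)([Cl])[C@@H:1]([CH2:4][C@@H:2]1CN(c1nc(C)co1)C(=O)C(C)C)c1ccc(cc1)F`. As drawn, C1-C4 forms; the side-on hold of the alkene gives way to a bond from C2 to Ru3. OrbMol v2 (a neural network potential) supplied the energies and structures; OrbMol v2 was fitted to ωB97M-V/def2-TZVPD, and a small network trained at that level on like steps corrected both geometries and energies.

Now read the drawing from the metal outward. Ru3 carries a double bond to C1, and C1 holds a hydrogen and a para-fluorophenyl ring. The ligands on Ru3 at the start include a tetramethyl imidazolylidene carbene and two chloride ligands. The alkene on the metal is a terminal vinyl unit, with C4 as its methylene end and C2 as the carbon that bears the side chain. That side chain runs through a methylene group to an amide nitrogen, which also carries an isobutyryl group and a methyloxazole ring. What happens here is a cycloaddition of a bound alkene to a ruthenium-carbon double bond. In the final form, Ru3, C1, C4 and C2 make up a single metallacycle, with the fluorophenyl ring on C1 and the amide side chain on C2. The carbene, the chlorides and the side chain keep their connections throughout. This is a single step of the cycle, from a complex taken as formed.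

The drawing leaves some things open. How does the angle at the metal between C1 and C2 move across the step? How far apart are C1 and C4 at the top of the barrier? Does C4 stay in touch with Ru3 in the final form? How tall is the barrier, and where does the energy end up?

Begin with the metal and its carbene carbon. Ru3-C1 is 1.82 Å in the starting form, 1.84 Å at the top of the barrier and 1.96 Å in the final form. At the top of the barrier the angle C1-Ru3-C2 comes to 99°; it is 111° in the starting form and 88° in the final form. Next comes the alkene unit. At the top of the barrier C2-C4 measures 1.40 Å; it is 1.36 Å in the starting form and 1.59 Å in the final form. Then look at the ring closure itself. C1-C4 passes from 2.21 Å at the top of the barrier to 1.57 Å in the final form. The contacts between the alkene carbons and the metal finish the picture. Ru3-C2 is 2.17 Å at the top of the barrier and 1.94 Å in the final form. It is not drawn, but at the end C4 is in contact with Ru3. Ru3-C4 runs from 2.31 Å at the top of the barrier to 2.21 Å in the final form.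

On to the energies. The zero is the first minimum, in gas-phase electronic energy. The path passes through a saddle point 1.1 kcal/mol above the start. The barrier is that of a single initial conformer. Counted from the start, the final form is 6.8 kcal/mol lower. In one direction, forward or back, the barrier is near the error of the method. All three points were computed with paired spins, as a singlet. The electronic energies hold no zero-point energy.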